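`C[Si](C)(C)[C:7]1=[CH:5][CH:4]=[CH:2]C[CH2:1]1`

One bond has to be made and one has to be given up: H1-C2 forms and H1-C1 breaks. The hydrogen H1 leaves one saturated ring carbon and arrives at a carbon that was part of the diene.

What does that do to the double bonds? In the reactant `C[Si](C)(C)[C:7]1=[CH:5][CH:4]=[CH:2]C[CH2:1]1` the double bonds are drawn at C7-C5 and C4-C2, and C7 carries the trimethylsilyl group. In the product `C[Si](C)(C)[C:7]1=[CH:1]C[CH2:2][CH:4]=[CH:5]1` the former H1 stands on C2. C1-C7 rises to a double bond and C5-C4 rises to a double bond. C7-C5 drops to a single bond, and C4-C2 drops to a single bond. The six-membered carbon ring is kept, and the silyl group stays on C7 throughout.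

Where do the structures come from? The saddle point and the minima on both sides were optimised once, at B3LYP-D3(BJ)/def2-SVP, and every other level is a single point on those structures. As for the convention of the energies, the level is B3LYP-D3(BJ)/def2-SVP in the gas phase and the energies are given in electronic energy, unless something else is named; a barrier is counted from the reactant at its lowest located minimum.

How high is the climb at the geometry's own level? For the hydrogen shift the calculation gives a 43.3 kcal/mol barrier in electronic energy above the reactant at its lowest located minimum at B3LYP-D3(BJ)/def2-SVP in the gas phase. The two sides of the step are linked by a reaction energy in electronic energy between the separate, relaxed molecules of the two sides at B3LYP-D3(BJ)/def2-SVP in the gas phase that comes to 0.8 kcal/mol.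

What is found when the dispersion correction is left off the name and the basis set is kept? The single points yield a 43.9 kcal/mol barrier in electronic energy above the reactant at its lowest located minimum at B3LYP/def2-SVP//B3LYP-D3(BJ)/def2-SVP in the gas phase. Against the starting value, going from B3LYP-D3(BJ)/def2-SVP to B3LYP/def2-SVP//B3LYP-D3(BJ)/def2-SVP, in electronic energy in the gas phase, moves the barrier, counted from the reactant at its lowest located minimum, by 0.6 kcal/mol, which counts as about the same.

What does a range-separated functional give in that basis set? Here the hydrogen transfer has a 44.7 kcal/mol barrier in electronic energy above the reactant at its lowest located minimum at ωB97X-D/def2-SVP//B3LYP-D3(BJ)/def2-SVP in the gas phase. In terms of the shift, going from B3LYP-D3(BJ)/def2-SVP to ωB97X-D/def2-SVP//B3LYP-D3(BJ)/def2-SVP, in electronic energy in the gas phase, raises the barrier, counted from the reactant at its lowest located minimum, by 1.4 kcal/mol. The isomers are then separated by a reaction energy in electronic energy between the separate, relaxed molecules of the two sides at ωB97X-D/def2-SVP//B3LYP-D3(BJ)/def2-SVP in the gas phase that comes to 0.7 kcal/mol.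

And what of the remaining level, which comes with the triple-zeta basis set? For the reaction energy the answer is a reaction energy in electronic energy between the separate, relaxed molecules of the two sides at ωB97M-V/def2-TZVP//B3LYP-D3(BJ)/def2-SVP in the gas phase that comes to 0.6 kcal/mol. The saddle point stands at a 44.5 kcal/mol barrier in electronic energy above the reactant at its lowest located minimum at ωB97M-V/def2-TZVP//B3LYP-D3(BJ)/def2-SVP in the gas phase. Set beside the level of the geometry, going from B3LYP-D3(BJ)/def2-SVP to ωB97M-V/def2-TZVP//B3LYP-D3(BJ)/def2-SVP, in electronic energy in the gas phase, raises the barrier, counted from the reactant at its lowest located minimum, by 1.2 kcal/mol.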